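Which bonds have to be made and broken in the step `CO/[C:7](=[N:3]\C)[N-:9][N+:8]#[C:5]C(F)F>>CO[c:7]1[n:3](C)[c:5](C(F)F)[n:8][n:9]1`?

As drawn, from left to right, this step is a ring closure of an N-imidoyl nitrile imine to a 4H-1,2,4-triazole.

The one bond to be made is C5-N3, and no bond is broken outright; the other changes are changes of bond order. The reactant is an open chain. Its nitrile imine carbon C5 carries the difluoromethyl group and is triply bonded to N8, which bears a formal positive charge. N8 is bonded to N9, which bears a formal negative charge, and N9 is singly bonded to the imidoyl carbon C7. C7 carries a methoxy group and is doubly bonded to N3, which carries a methyl group. The product is a neutral five-membered ring of C7, N3, C5, N8 and N9, with no formal charges. The new C5-N3 bond closes this ring, and N3 is now joined to C5, C7 and its methyl carbon. Written with alternating double bonds, the ring has a double bond at C5-N8, where the reactant has a triple bond. In that same drawing, C7-N3 drops to a single bond and N9-C7 rises to a double bond.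

A reaction energy is the difference between the reactant and the product, each at its lowest located minimum; the energies are electronic, in the gas phase; the geometries come from B3LYP-D3(BJ)/def2-SVP and stay the same at both levels. The reaction energy of this step is -65.0 kcal/mol at M06-2X/def2-TZVP, -67.7 kcal/mol at ωB97M-V/def2-TZVP; the shift is -2.7 kcal/mol. Over 65 counted steps of this class, shifts run from -4.2 kcal/mol to -3.1 kcal/mol in eight cases of ten, with a median of -3.8 kcal/mol; among those counted, this step lies over that span. For a further step of this class, its reaction energy at M06-2X/def2-TZVP less 3.8 kcal/mol stands for the one at ωB97M-V/def2-TZVP, allowing 0.7 kcal/mol (how far that span reaches from its median); it is the shift's spread that the margin measures: how near either level comes to the true value is another matter. This step by the rule: -65.0 kcal/mol less 3.8 kcal/mol comes to -68.8 kcal/mol, against -67.7 kcal/mol at ωB97M-V/def2-TZVP, a gap of 1.1 kcal/mol, outside the margin; the rule aside, 2.7 kcal/mol separates the value at M06-2X/def2-TZVP from the value at ωB97M-V/def2-TZVP.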